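`COC(=O)[N:1]=[N+:3]=[N-:7].COC(=O)O[CH:9]=[C:5](C)C`

Look with me at the ring of five reacting atoms at the saddle point, N1, N3, N7, C9 and C5, in this step: `COC(=O)[N:1]=[N+:3]=[N-:7].COC(=O)O[CH:9]=[C:5](C)C>>COC(=O)O[C@@H:9]1[N:7]=[N:3][N:1](C(=O)OC)[C:5]1(C)C`. What can you read off the drawing? N1 carries the methoxycarbonyl group, and it bonds to C5, the carbon with two methyl groups. N7, the terminal nitrogen, bonds to C9, the carbon with the carbonate oxygen and one hydrogen. So two bonds form, N1-C5 and N7-C9. C5-C9 drops to a single bond. N1-N3 drops to a single bond as well.

The step drawn here, read from left to right, is a 1,3-dipolar cycloaddition of an azide to an alkene.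

Where do the structures come from? The saddle point and the minima on both sides were optimised at B3LYP-D3(BJ)/def2-SVP, and every other level here is a single point on those geometries. How high is the barrier at the level of the optimisation? What do the other levels give? One convention before the numbers: what follows is electronic energy at B3LYP-D3(BJ)/def2-SVP in the gas phase, with each barrier counted from the separated molecules, wherever nothing else is named.

The optimisation level itself gives a 14.4 kcal/mol barrier in electronic energy above the separated molecules at B3LYP-D3(BJ)/def2-SVP in the gas phase. Leave the dispersion term out of it and, on those geometries, the calculation gives a 22.5 kcal/mol barrier in electronic energy above the separated molecules at B3LYP/def2-SVP//B3LYP-D3(BJ)/def2-SVP in the gas phase. The third level differs in functional and in basis set. On the same geometries it gives a 24.3 kcal/mol barrier in electronic energy above the separated molecules at ωB97X-D/def2-TZVP//B3LYP-D3(BJ)/def2-SVP in the gas phase.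

And the two sides of the arrow, what lies between them? The optimisation level has a reaction energy of -29.0 kcal/mol in electronic energy between the separate, relaxed molecules of the two sides at B3LYP-D3(BJ)/def2-SVP in the gas phase. With the dispersion term left out, you read a reaction energy of -19.5 kcal/mol in electronic energy between the separate, relaxed molecules of the two sides at B3LYP/def2-SVP//B3LYP-D3(BJ)/def2-SVP in the gas phase. The third level has a reaction energy of -28.1 kcal/mol in electronic energy between the separate, relaxed molecules of the two sides at ωB97X-D/def2-TZVP//B3LYP-D3(BJ)/def2-SVP in the gas phase.

Now go back to the barrier and ask how large each shift is against the optimisation level. Take the dispersion term: at B3LYP-D3(BJ)/def2-SVP, in electronic energy, the D3(BJ) dispersion term lowers the barrier, counted from the separated molecules, by 8.1 kcal/mol. And for the third level, in electronic energy in the gas phase, the change from B3LYP-D3(BJ)/def2-SVP to ωB97X-D/def2-TZVP//B3LYP-D3(BJ)/def2-SVP raises the barrier, counted from the separated molecules, by 9.9 kcal/mol.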